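`C[C:9]#[N+:2][CH2-:4].CC[C:6]#[CH:1]>>CC[C:6]1=[CH:1][CH2:4][N:2]=[C:9]1C`

`C[C:9]#[N+:2][CH2-:4].CCO[C:6]#[CH:1]>>CCO[C:6]1=[CH:1][CH2:4][N:2]=[C:9]1C`

One class holds both reactions shown: taken from left to right as drawn, either one is a 1,3-dipolar cycloaddition of a nitrile ylide to an alkyne.

Same in both: the nitrile ylide on the left-hand side, with a methyl group on C9, N2 in the middle and the methylene end C4, beside a terminal alkyne, C6 triple-bonded to C1, with the hydrogen on C1. The right-hand side of each is one molecule, a five-membered ring made of C6, C1, C4, N2 and C9. Two bonds are new there: C9-C6 and C4-C1. No link between two atoms is gone, but C6-C1, triple on the left, is a double bond on the right, and the carbon-nitrogen triple bond of the ylide is a double bond in the ring. The formal charges of the ylide are gone as well. The one change of group: the ethyl member carries an ethyl group on C6, the ethoxy member an ethoxy group, bound through its oxygen. On both sides that group sits directly on C6, an atom whose bonds change.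

Both reaction energies are defined alike: the difference between the separate, relaxed molecules of the two sides, with the left-hand side subtracted; neither the kind of energy nor the medium changes: each number is an electronic reaction energy in the gas phase; lower means more negative or less positive, and a lower member is named only where the two differ by more than 1.0 kcal/mol; the four numbers rest on the structures optimised at B3LYP-D3(BJ)/def2-SVP.

For the reaction energy at B3LYP-D3(BJ)/def2-SVP the calculation returns -93.1 kcal/mol for the ethyl member and -102.9 kcal/mol for the ethoxy member; the two differ by 9.8 kcal/mol, with the ethoxy member the lower.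

The ethyl member's reaction energy at B3LYP-D3(BJ)/def2-TZVP amounts to -87.6 kcal/mol, the ethoxy member's to -97.7 kcal/mol: the ethoxy member is lower in reaction energy by 10.1 kcal/mol.

Run the ethoxy member's reaction forwards and the ethyl member's backwards, on paper: the energy of that exchange is the ethoxy member's reaction energy less the ethyl member's.

From B3LYP-D3(BJ)/def2-SVP to B3LYP-D3(BJ)/def2-TZVP, +5.5 kcal/mol is the shift of the ethyl member's reaction energy and +5.2 kcal/mol that of the ethoxy member's; that takes the difference from -9.8 kcal/mol to -10.1 kcal/mol: a change of 0.3 kcal/mol.

For this class the count runs over 330 pairs, which draw on 305 reactions: one reaction energy shifts by 5.7 kcal/mol and a pair's difference by 0.3 kcal/mol (median sizes); in eight pairs out of ten the difference changes by 0.6 kcal/mol at most; 193 pairs can be ranked at B3LYP-D3(BJ)/def2-SVP, and at B3LYP-D3(BJ)/def2-TZVP the ranking is unchanged in 174, reversed in none and lost, as too close, in 19; the pairs counted for the class include this pair.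

For one more pair from the class, take the difference at B3LYP-D3(BJ)/def2-TZVP to be its value at B3LYP-D3(BJ)/def2-SVP: within 0.6 kcal/mol of that value eight times out of ten; of the 193 ranked pairs the ranking survives in 174; single reaction energies are shifted at least twice as much, 5.7 kcal/mol against 0.3 kcal/mol in the median; the accuracy of either level is not what these counts test.

Held against that rule, this pair's difference changes by 0.3 kcal/mol, within the rule's 0.6 kcal/mol; and the ethoxy member keeps the lower reaction energy from B3LYP-D3(BJ)/def2-SVP to B3LYP-D3(BJ)/def2-TZVP.

How often such an estimate holds was counted on some computed cases of the class; for further cases it may hold less often.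

The reaction energies are better taken from ωB97M-V/def2-TZVP, which on the same geometries gives -96.4 kcal/mol for the ethyl member and -107.0 kcal/mol for the ethoxy member.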